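Groups first, reading `COC(=O)[C:5]1=[C:8](C(F)(F)F)[C@H:7]2[CH:3]=[CH:9][C@@H:11]1[CH2:4][CH2:10]2>>COC(=O)[c:5]1[c:8](C(F)(F)F)[cH:7][cH:3][cH:9][cH:11]1.[CH2:4]=[CH2:10]`: the ester group sits on C5 and the trifluoromethyl group on C8, the two carbons of a ring double bond, with the ring-junction carbon C11 beside C5 and the ring-junction carbon C7 beside C8. As drawn, from left to right, this step is a retro-Diels-Alder loss of an alkene from a bicyclooctadiene to an arene.

The reactant `COC(=O)[C:5]1=[C:8](C(F)(F)F)[C@H:7]2[CH:3]=[CH:9][C@@H:11]1[CH2:4][CH2:10]2` is bicyclic, and C7 and C11 each carry one hydrogen. Three bridges join these two carbons: C8 and C5 with the substituted double bond, C3 and C9 with an unsubstituted double bond, each of those two carbons bearing one hydrogen, and the two methylene carbons C10 and C4, linked by a single bond. C10 is bonded to C7, and C4 to C11. Both C7 and C11 are stereocentres as drawn; in the arene they are plain ring carbons.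

Two molecules stand on the product side. One is `COC(=O)c1ccccc1C(F)(F)F`, a methyl benzoate with the trifluoromethyl group on the ring carbon next to the one bearing the ester group; its ring is made of the six carbons other than C4 and C10. The other is `[CH2:4]=[CH2:10]`, ethene, made of C4 and C10.

Two bonds break: C7-C10 and C11-C4. No bond joins a new pair of atoms. C4-C10 rises to a double bond. C7-C8, C7-C3, C5-C11 and C11-C9, single in the reactant, gain double-bond character as ring bonds of the arene. C8-C5 and C9-C3, drawn double in the reactant, are ring bonds of the arene as well.

Reaction energies are differences between the separate, relaxed molecules of the two sides; one set of geometries, optimised at B3LYP-D3(BJ)/def2-SVP, serves both levels; electronic energies in the gas phase are used throughout. For this step the calculation gives a reaction energy of -6.1 kcal/mol at B3LYP/def2-SVP and of 1.2 kcal/mol at B3LYP-D3(BJ)/def2-SVP; the shift is +7.3 kcal/mol; so the reaction energy changes sign with the level. For this class (149 counted steps), shifts run from +7.2 kcal/mol to +9.4 kcal/mol in eight cases of ten, with a median of +8.0 kcal/mol; among those counted, this step lies inside that span. For a further step of this class, add 8.0 kcal/mol to the value at B3LYP/def2-SVP, and the result estimates its reaction energy at B3LYP-D3(BJ)/def2-SVP; the margin is 1.4 kcal/mol, that span's farthest reach from its median; the margin tells how well the one level can stand in for the other in this class, not how accurate either is. For this step the rule yields -6.1 kcal/mol plus 8.0 kcal/mol, that is 1.9 kcal/mol; at B3LYP-D3(BJ)/def2-SVP the calculation gives 1.2 kcal/mol; the difference, 0.7 kcal/mol, is inside the margin.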